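Notes on this one, groups before anything else, and here is the step as drawn: `COC(=O)[N-:9][N+:4](C)=[CH2:2].CC[C:8]#[C:6]C>>CC[C:8]1=[C:6](C)[N:9](C(=O)OC)[N:4](C)[CH2:2]1`.

On the first reactant the chain to look at is C2, N4, N9. C2 is a methylene end: two hydrogens and a double bond to N4. N4 carries a methyl group and the formal plus charge. N9 stands next to it, carries the formal minus charge and bears the methoxycarbonyl group, whose carbonyl carbon is bonded straight to N9. The other reactant is an internal alkyne: C8 bears an ethyl group, C6 bears a methyl group, and neither carbon has a hydrogen.

Now the product. It has a five-membered ring, made of C2, N4, N9, C6 and C8. Two bonds form: C2-C8 forms between the methylene end and the carbon with the ethyl group, and N9-C6 forms between the nitrogen with the methoxycarbonyl group and the carbon with the methyl group. C2-N4 drops to a single bond, which leaves N4 with three single bonds and no formal charge. N9 also ends up with three single bonds and no formal charge, so the product as drawn carries no formal charges at all. C8-C6 is a triple bond in the alkyne and a double bond in the ring. The bond between the two nitrogens is a single bond on both sides of the arrow, and nothing leaves: every atom of the two reactants is in the product.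

Walking round the ring, for later: methylene C2, N4 with its methyl group, N9 with its methoxycarbonyl group, C6 with its methyl group, C8 with its ethyl group, and back to C2.

How high is the barrier to this ring closure?

Energies are electronic, at B3LYP-D3(BJ)/def2-SVP; the barrier is counted from the complex of the two partners; each number in a solvent rests on single points at the gas-phase geometries and is set against the gas phase; 0.5 kcal/mol or less counts as about the same.

The calculation finds a barrier of 10.8 kcal/mol in the gas phase.

For acetonitrile, the conductor-like model raises the barrier by 2.1 kcal/mol; SMD raises it by 2.1 kcal/mol.

For toluene, the conductor-like model raises the barrier by 1.1 kcal/mol; SMD raises it by 0.9 kcal/mol.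

Of the two solvents in the conductor-like model, acetonitrile gives the higher barrier, by 1.0 kcal/mol.

Charges are IAO charges.

The labelled atoms as drawn are the chain C2, N4, N9 and the alkyne carbons C6 and C8; at them C2-C8 and N9-C6 form, C2-N4 drops to a single bond, and C8-C6 goes from a triple to a double bond.

The labelled atoms bear 0.20 e less charge, whatever its sign, at the transition state than at the reactant end of the path.

Take 100 steps computed alike whose labelled atoms bear over 0.10 e less charge, signs aside, at the transition state: acetonitrile in the conductor-like model lowers the barrier in 31 of them, leaves it about the same in 36 and raises it in 33; this step is among the 33 with the higher barrier; in SMD acetonitrile raises this step's barrier.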